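`CS[CH2:3]/[CH:4]=[CH:2]\[CH:1]=[CH2:8]>>CS/[CH:3]=[CH:4]/[CH:2]=[CH:1]\[CH3:8]`

`CO[CH2:3]/[CH:4]=[CH:2]\[CH:1]=[CH2:8]>>CO/[CH:3]=[CH:4]/[CH:2]=[CH:1]\[CH3:8]`

Each of the two reactions drawn here, read from left to right, is a [1,5]-sigmatropic hydrogen shift.

What stays the same in the methylthio member and the methoxy member is the five-carbon chain and the hydrogen that shifts along it. Each starting molecule is an open chain: the methylene carbon C8 is double-bonded to C1, C1 is joined to C2, C2 is double-bonded to C4, and C4 is joined to C3, a saturated carbon that carries H3. In both reactions, the H3-C8 bond forms and the H3-C3 bond breaks. C3-C4 rises to a double bond, and C2-C1 rises to a double bond. C4-C2 drops to a single bond, and C1-C8 drops to a single bond. The one group that changes sits directly on C3, the atom that H3 leaves: the methylthio group is bound there through sulfur, the methoxy group through oxygen. Each product is an open chain with a methyl group at C8 and the methylthio or methoxy group on C3 at the far end.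

Both members' barriers are counted from the reactant at its lowest located minimum; no structure is optimised anew for either level: the geometries are those of B3LYP-D3(BJ)/def2-SVP; which barrier is the lower is said only for gaps over 1.0 kcal/mol; electronic energy and the gas phase hold for every barrier here.

The methylthio member comes to a barrier of 38.8 kcal/mol at M06-2X/def2-TZVP, the methoxy member to one of 35.4 kcal/mol: the two lie 3.4 kcal/mol apart, and the methoxy member has the lower barrier.

At ωB97M-V/def2-TZVP, the methylthio member has a barrier of 38.7 kcal/mol and the methoxy member one of 35.6 kcal/mol: the two lie 3.1 kcal/mol apart, and the methoxy member has the lower barrier.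

The change from M06-2X/def2-TZVP to ωB97M-V/def2-TZVP moves the methylthio member's barrier by -0.1 kcal/mol and the methoxy member's by +0.2 kcal/mol; the gap between the two, counted as the methoxy member's barrier less the methylthio member's, changes from -3.4 kcal/mol to -3.1 kcal/mol, by 0.3 kcal/mol.

Across 146 counted pairs of 105 reactions in this class, the median size of a barrier's move is 0.2 kcal/mol, that of a gap's move 0.1 kcal/mol; 0.4 kcal/mol or less holds for eight of ten gaps; of the 58 pairs whose gap is called at M06-2X/def2-TZVP, the order is kept at ωB97M-V/def2-TZVP by 53, turned round by none and too close to call for 5; this pair is among those counted.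

As for a further pair of this class, carry the gap over from M06-2X/def2-TZVP to ωB97M-V/def2-TZVP unchanged and allow 0.4 kcal/mol, which covers eight cases of ten; against a gap's 0.1 kcal/mol, a barrier's own median move is 0.2 kcal/mol: twice as much or more; what is counted is how the change of level carries through a pair, not the error of either level.

This pair's gap moves by 0.3 kcal/mol, within the 0.4 kcal/mol that eight of ten keep; the pair's order holds: the methoxy member has the lower barrier at M06-2X/def2-TZVP and at ωB97M-V/def2-TZVP.

How often such an estimate holds was counted on some computed cases of the class; for further cases it may hold less often.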